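In `CC(C)(C)[C:5]1=[CH:7][C@:8]2(C)[N:3]=[N:9][C@H:2]1[N:4]=[N:11]2>>CC(C)(C)[c:5]1[cH:2][n:9][n:3][c:8](C)[cH:7]1.[N:4]#[N:11]`, the bridgehead C8 carries a methyl group, the bridgehead C2 carries a hydrogen, C7 next to C8 carries a hydrogen, and C5 next to C2 carries a tert-butyl group. As drawn, from left to right, this step is a retro-Diels-Alder loss of dinitrogen from the bicyclic adduct of an azine and an alkyne. The left side is one molecule, `CC(C)(C)[C:5]1=[CH:7][C@:8]2(C)[N:3]=[N:9][C@H:2]1[N:4]=[N:11]2`: three bridges of two atoms each join C2 and C8, namely C5 and C7 with their double bond, N9 and N3 with theirs, and N4 and N11 with theirs. The right side is two molecules. One is `C[c:8]1[cH:7][c:5](C(C)(C)C)[cH:2][n:9][n:3]1`, a pyridazine: a six-membered ring with two neighbouring nitrogens. The other is dinitrogen, `[N:4]#[N:11]`, made up of N4 and N11. Two bonds break: C8-N11 and N4-C2. These are the two ends of that nitrogen bridge, one at each bridgehead. Nothing new is joined: every bond of the products already stands in the reactant, between the same atoms. N11-N4, drawn double on the left, rises to the triple bond of dinitrogen. C8-N3, C8-C7, C2-N9 and C2-C5, each drawn single on the left, gain double-bond character in the pyridazine ring. N9-N3 and C5-C7, each drawn double on the left, give up double-bond character in that ring. Each of C8 and C2 has four neighbours on the left and three on the right.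

Both reaction energies are taken between the separate, relaxed molecules of the two sides, the reactant side's energy being taken off the product side's; in this class one molecule becomes two; a single level serves throughout, B3LYP-D3(BJ)/def2-SVP in the gas phase, for geometries and harmonic frequencies too; each species counts as an ideal gas at 1 atm, 298.15 K. The electronic reaction energy of this step, -57.7 kcal/mol, becomes -71.3 kcal/mol in free energy: the correction amounts to -13.6 kcal/mol. By itself the entropy term is -12.9 kcal/mol: each of the two products has translation and rotation of its own, where the one reactant had a single share; zero-point energy and thermal enthalpy make up the other -0.7 kcal/mol of the correction. Whatever the class, over 8,144 computed steps in which one molecule becomes two, the largest with 24 non-hydrogen atoms, the middle one of the corrections is -15.1 kcal/mol; four in five stay between -17.1 kcal/mol and -13.3 kcal/mol; where no class is known, take 15.1 kcal/mol off the electronic reaction energy and keep a margin of 2.0 kcal/mol. That margin comes from the steps counted, most of which lose a small molecule, and does not hold for every class: many steps that split a molecule take off about 18 kcal/mol. Counting this class alone, 44 steps give a median correction of -13.4 kcal/mol, four in five between -14.2 kcal/mol and -13.1 kcal/mol; the step told here stands inside that range. On a further step of the class the estimate of the reaction energy in free energy is its electronic reaction energy less 13.4 kcal/mol, give or take 0.8 kcal/mol (how far that range reaches from its median); the margins told here describe the correction's spread, not the reaction energy's accuracy. On this step, by the count of molecules alone, -57.7 kcal/mol less 15.1 kcal/mol gives -72.8 kcal/mol, 1.5 kcal/mol from the computed -71.3 kcal/mol: inside the count's margin of 2.0 kcal/mol. Worked with the class's median, -57.7 kcal/mol less 13.4 kcal/mol comes to -71.1 kcal/mol, 0.2 kcal/mol from the computed -71.3 kcal/mol, inside the class's margin of 0.8 kcal/mol; here the class's rule comes nearer.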